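Let us begin with the groups on the reacting atoms of `C/[CH:9]=[CH:3]/[CH:7]=[CH:8]/C.CCC[CH:4]=[O:1]>>CCC[C@@H:4]1[C@@H:9](C)[CH:3]=[CH:7][C@@H:8](C)[O:1]1`. C9 and C8, the two ends of the diene, each carry a methyl group. C4 carries a propyl group and a hydrogen, and it is doubly bonded to O1. Reading across to the product, C9-C4 and C8-O1 form as new bonds, and a ring of six atoms closes. C3-C7 rises to a double bond, while C9-C3, C7-C8 and C4-O1 each drop to a single bond.

The step drawn here, read from left to right, is a hetero-Diels-Alder reaction of a diene with a heterodienophile.

The saddle point we take up here is the exo one, with the propyl group as the reference, and its reacting atoms form a ring of six atoms. How high is it? And when we say "the barrier", which number do we mean? We need a convention before any energy goes on the board: unless something else is named, barriers are counted from the separated molecules and given in electronic energy, in the gas phase, at ωB97M-V/def2-TZVP//B3LYP-D3(BJ)/def2-SVP. For this saddle point, the calculation gives a barrier that comes to 26.2 kcal/mol in electronic energy above the separated molecules at ωB97M-V/def2-TZVP//B3LYP-D3(BJ)/def2-SVP in the gas phase.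

Now we keep the saddle point and walk through the kinds of energy. The next entry on the board is a barrier that comes to 28.4 kcal/mol in electronic energy with zero-point energy above the separated molecules at ωB97M-V/def2-TZVP//B3LYP-D3(BJ)/def2-SVP in the gas phase. Beside it we write a barrier that comes to 27.5 kcal/mol in enthalpy above the separated molecules at ωB97M-V/def2-TZVP//B3LYP-D3(BJ)/def2-SVP in the gas phase. Free energy brings us to a barrier that comes to 41.4 kcal/mol in free energy (harmonic, 1 atm) above the separated molecules at ωB97M-V/def2-TZVP//B3LYP-D3(BJ)/def2-SVP in the gas phase. With the low modes treated after Grimme, we arrive at a barrier that comes to 41.8 kcal/mol in free energy (low modes after Grimme, 1 atm) above the separated molecules at ωB97M-V/def2-TZVP//B3LYP-D3(BJ)/def2-SVP in the gas phase.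

What remains is the standard state. The standard state of a free energy for dissolved molecules is the fixed reference concentration at which each species is taken to be present. On that footing, the harmonic treatment gives a barrier that comes to 39.5 kcal/mol in free energy (harmonic, 1 M) above the separated molecules at ωB97M-V/def2-TZVP//B3LYP-D3(BJ)/def2-SVP in the gas phase. The Grimme treatment gives a barrier that comes to 39.9 kcal/mol in free energy (low modes after Grimme, 1 M) above the separated molecules at ωB97M-V/def2-TZVP//B3LYP-D3(BJ)/def2-SVP in the gas phase.

Next we leave the geometries alone and change the method used for the energy. Level after level on the same structures (the saddle point and the minima on both sides, from B3LYP-D3(BJ)/def2-SVP), the barrier in electronic energy above the separated molecules in the gas phase reads 21.5 kcal/mol at B3LYP-D3(BJ)/def2-SVP, 29.8 kcal/mol at B3LYP/6-31G(d), 20.0 kcal/mol at PBE0-D3(BJ)/def2-SVP, 27.9 kcal/mol at ωB97X-D/def2-TZVP and 26.2 kcal/mol at ωB97M-V/def2-TZVP. Let us set each one against the level of the geometry. For the smaller basis without dispersion, going from B3LYP-D3(BJ)/def2-SVP to B3LYP/6-31G(d)//B3LYP-D3(BJ)/def2-SVP, in electronic energy in the gas phase, raises the barrier, counted from the separated molecules, by 8.3 kcal/mol. For the second hybrid functional, going from B3LYP-D3(BJ)/def2-SVP to PBE0-D3(BJ)/def2-SVP//B3LYP-D3(BJ)/def2-SVP, in electronic energy in the gas phase, lowers the barrier, counted from the separated molecules, by 1.5 kcal/mol. For the range-separated functional, going from B3LYP-D3(BJ)/def2-SVP to ωB97X-D/def2-TZVP//B3LYP-D3(BJ)/def2-SVP, in electronic energy in the gas phase, raises the barrier, counted from the separated molecules, by 6.4 kcal/mol.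

Where does the step lead?

We find a -16.4 kcal/mol reaction energy in electronic energy between the minima at the two ends of the path at B3LYP-D3(BJ)/def2-SVP in the gas phase.

The calculation gives a -19.6 kcal/mol reaction energy in electronic energy between the minima at the two ends of the path at ωB97M-V/def2-TZVP//B3LYP-D3(BJ)/def2-SVP in the gas phase.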